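`CC[C:1](=[CH2:6])[CH:4]=[O:3].C1C[CH:7]=[CH:8]O1`

One group is swapped and nothing else: the substituent on C1 is ethyl in `C=C(C=O)CC` and fluoro in `C=C(F)C=O`, and both react with `C1=COCC1`. The ethyl member runs as `CC[C:1](=[CH2:6])[CH:4]=[O:3].C1C[CH:7]=[CH:8]O1>>CC[C:1]1=[CH:4][O:3][C@@H:7]2CCO[C@@H:8]2[CH2:6]1`. Read off the drawing, C6-C8 and O3-C7 form, C6-C1 drops to a single bond, C1-C4 rises to a double bond, and C4-O3 and C8-C7 each drop to a single bond. C1 takes on no new partner, yet it stands inside the reacting chain, directly next to C6, the carbon that gains a new bond. In both members the reacting atoms form a ring of six atoms at the transition state, endo.

Before anything can be said about this swap, three things have to be known. How high is each barrier? What does each transition state look like? Where does each step end?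

Unless something else is named, an energy here is an electronic energy at ωB97M-V/def2-TZVP on geometries from B3LYP-D3(BJ)/def2-SVP in the gas phase, and a barrier is counted from the separated molecules. The ethyl member has a barrier of 28.9 kcal/mol in electronic energy above the separated molecules at ωB97M-V/def2-TZVP//B3LYP-D3(BJ)/def2-SVP in the gas phase for the ethyl member. The fluoro member comes to a barrier of 27.9 kcal/mol in electronic energy above the separated molecules at ωB97M-V/def2-TZVP//B3LYP-D3(BJ)/def2-SVP in the gas phase for the fluoro member. Set side by side, the barrier in electronic energy above the separated molecules at ωB97M-V/def2-TZVP//B3LYP-D3(BJ)/def2-SVP in the gas phase of the fluoro member lies 1.1 kcal/mol below that of the ethyl member.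

That figure names a gap and leaves the structures unexamined. The charges are IAO charges and the bond orders are of Wiberg's kind, in the IAO basis, at B3LYP-D3(BJ)/def2-SVP. How far along the path does each saddle point lie? The transition state is early in both members. The bond to ask about next is C6-C8, which closes at the neighbour of the substituted carbon. Which new bond has come further in the ethyl member? At the transition state of the ethyl member, C6-C8 is further along than O3-C7. What charge does C6, the atom beside the group, carry in each member? The charge on C6 at the transition state of the ethyl member, -0.22 e, is more positive than that at the transition state of the fluoro member, -0.26 e. Do the other reacting atoms and the progress of the new bonds set the two apart as well? The two members are about the same in the mean share of their change in bond order that the two forming bonds have made, the charge on O3, the charge on C8, the charge on C7 and the synchronicity, all at the transition state.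

The products are `CCC1=CO[C@@H]2CCO[C@@H]2C1` and `FC1=CO[C@@H]2CCO[C@@H]2C1`. Where does each step end in energy? The reaction energy in electronic energy between the separate, relaxed molecules of the two sides at ωB97M-V/def2-TZVP//B3LYP-D3(BJ)/def2-SVP in the gas phase for the ethyl member, -28.5 kcal/mol, and that for the fluoro member, -29.5 kcal/mol, are about the same. One check on the method remains. What do the barriers look like at the level of the geometries themselves? The barrier in electronic energy above the separated molecules at B3LYP-D3(BJ)/def2-SVP in the gas phase for the fluoro member, 19.8 kcal/mol, is lower than that for the ethyl member, 21.2 kcal/mol.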